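`COC(=O)C[N+:8]([B-:2](F)(F)[CH2:7][CH:3]=[CH2:5])=[CH2:6]>>COC(=O)C[N:8]([B:2](F)F)[CH2:6][CH2:5][CH:3]=[CH2:7]`

`C[N+:8]([B-:2](F)(F)[CH2:7][CH:3]=[CH2:5])=[CH2:6]>>C[N:8]([B:2](F)F)[CH2:6][CH2:5][CH:3]=[CH2:7]`

Taken from left to right as drawn, each of the two reactions is a transfer of the allyl group from boron to the imine carbon within the adduct of an allylborane with an imine, over a ring of six, giving an aminoborane.

One group separates the two reactions: the substituent on N8 is (methoxycarbonyl)methyl in the (methoxycarbonyl)methyl member and methyl in the methyl member. On the left-hand side of each reaction stands the adduct. There N8 carries this group, a double bond to the methylene carbon C6 and a single bond to B2, with a formal positive charge on N8 and a formal negative charge on B2. B2 bears two fluorines and the allyl group, attached through C7; C3 is joined to C7 by a single bond and to C5 by a double bond. On the right-hand side of each reaction stands the aminoborane, with no formal charge on N8 or B2. Its carbon chain runs from N8 through C6 and C5 to C3 and ends at C7. C5-C6 is a new bond on this side, and C7-B2 is lost. C3-C7 rises to a double bond, C5-C3 drops to a single bond, and N8-C6 drops to a single bond. The changed group stands on N8 on both sides, directly on an atom whose bonds change.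

The four numbers rest on the structures optimised in the gas phase; the four reaction energies are electronic energies, computed at B3LYP-D3(BJ)/def2-SVP; lower means more negative or less positive, and a lower member is named only where the two differ by more than 1.0 kcal/mol; for both members the reaction energy is taken between the reactant and the product, each at its lowest located minimum, right-hand side less left-hand side.

In the gas phase the (methoxycarbonyl)methyl member shows a reaction energy of -25.7 kcal/mol, the methyl member one of -23.6 kcal/mol, so that the (methoxycarbonyl)methyl member lies 2.1 kcal/mol lower.

The (methoxycarbonyl)methyl member has a reaction energy of -23.2 kcal/mol in a conductor-like polarizable continuum model of toluene, the methyl member one of -20.2 kcal/mol; the two differ by 3.0 kcal/mol, with the (methoxycarbonyl)methyl member the lower.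

Subtracting the (methoxycarbonyl)methyl member's reaction energy from the methyl member's gives the energy of a formal exchange: the methyl member's reaction forwards, the (methoxycarbonyl)methyl member's backwards.

From the gas phase to the conductor-like model of toluene, +2.5 kcal/mol is the shift of the (methoxycarbonyl)methyl member's reaction energy and +3.4 kcal/mol that of the methyl member's: the difference goes from +2.1 kcal/mol to +3.0 kcal/mol, a change of 0.9 kcal/mol.

In this class, where 182 pairs of 134 reactions are counted, the median sizes are 3.0 kcal/mol for the shift of a reaction energy and 0.3 kcal/mol for the change of a difference; in eight pairs out of ten the change stays at 0.6 kcal/mol or less; for the 102 pairs that can be ranked in the gas phase, the ranking in the conductor-like model of toluene is the same in 95, reversed in none and too close to call in 7; this pair was itself counted for the class.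

Looking ahead to the next pair of this class, the difference in the gas phase is kept as the estimate in the conductor-like model of toluene, with 0.6 kcal/mol either way covering eight cases out of ten; the lower member stays the lower in 95 of 102 pairs that can be ranked; a difference changes by 0.3 kcal/mol in the median, a reaction energy on its own shifts by 3.0 kcal/mol: at least twice as much; agreement between the two settings is counted; the accuracy of the continuum model is a separate matter.

The rule, applied to this pair, misses by 0.9 kcal/mol, outside the 0.6 kcal/mol allowed; and the (methoxycarbonyl)methyl member keeps the lower reaction energy from the gas phase to the conductor-like model of toluene.

How often such an estimate holds was counted on some computed cases of the class; for further cases it may hold less often.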